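`F[B-:9](F)([CH2:4][CH:6]=[CH2:7])[N+:5](Cc1ccoc1)=[CH2:2]>>F[B:9](F)[N:5](Cc1ccoc1)[CH2:2][CH2:7][CH:6]=[CH2:4]`

`CCC(=O)C[N+:5]([B-:9](F)(F)[CH2:4][CH:6]=[CH2:7])=[CH2:2]>>CCC(=O)C[N:5]([B:9](F)F)[CH2:2][CH2:7][CH:6]=[CH2:4]`

The pair shown is made of two reactions of a single class: each time, from left to right as drawn, a transfer of the allyl group from boron to the imine carbon within the adduct of an allylborane with an imine, over a ring of six, giving an aminoborane.

The 3-furyl member and the propanoyl member share one reacting framework. On the left-hand side of each stands an adduct, neutral overall, with two formal charges. B9 carries the negative charge, two fluorines and the allyl group, which is bound through C4 and runs on to C6 and the terminal C7, with a double bond between C6 and C7. N5 carries the positive charge; it is bonded to B9 and doubly bonded to the methylene carbon C2. On the right-hand side of each stands an aminoborane without formal charges. The right-hand side has the new bond C7-C2, and C4-B9 is lost. C7-C6 drops to a single bond, C6-C4 rises to a double bond, and N5-C2 drops to a single bond. The chain on N5 now runs through C2, C7 and C6 to the terminal C4. The one changed group stands on a further methylene carbon bonded to N5: the 3-furyl group in the 3-furyl member, the propanoyl group in the propanoyl member. On both sides of each reaction, this group sits further off, one carbon away from N5.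

Lower means more negative or less positive, and a lower member is named only where the two differ by more than 1.0 kcal/mol; for both members the reaction energy is taken between the reactant and the product, each at its lowest located minimum, right-hand side less left-hand side; the same structures, optimised at B3LYP-D3(BJ)/def2-SVP, are used for both kinds of energy, and the harmonic frequencies come from that level; the four reaction energies are computed at B3LYP-D3(BJ)/def2-SVP for the gas phase; in the free energies the temperature is 298.15 K and each molecule is an ideal gas at 1 atm.

The 3-furyl member's reaction energy in electronic energy amounts to -25.4 kcal/mol, the propanoyl member's to -25.5 kcal/mol, 0.1 kcal/mol from each other: no lower member is named.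

In free energy the reaction energy of the 3-furyl member is -23.1 kcal/mol and that of the propanoyl member -24.2 kcal/mol: the propanoyl member is lower in reaction energy by 1.1 kcal/mol.

The difference, the propanoyl member's reaction energy less the 3-furyl member's, is itself a reaction energy: that of a formal exchange, the propanoyl member's reaction run forwards and the 3-furyl member's run backwards.

The step from electronic energy to free energy changes the reaction energy of the 3-furyl member by +2.3 kcal/mol and that of the propanoyl member by +1.3 kcal/mol: the difference goes from -0.1 kcal/mol to -1.1 kcal/mol, a change of 1.0 kcal/mol.

The count for this class covers 182 pairs built from 134 reactions: a reaction energy shifts by 1.7 kcal/mol in the median, a difference by 0.5 kcal/mol (sizes only); eight in ten differences change by 0.9 kcal/mol at most; a lower member can be named in electronic energy in 102 pairs: in free energy the same member is lower in 87, the other in none, and the call is too close in 15; the pairs counted for the class include this pair.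

Looking ahead to the next pair of this class, estimate the difference in free energy by the one in electronic energy; eight times out of ten the two lie within 0.9 kcal/mol; in 87 of the 102 ranked pairs the lower member stays the same; one reaction energy alone shifts by 1.7 kcal/mol in the median, at least double the 0.5 kcal/mol of a difference; whether the harmonic treatment is right in itself, these counts do not say.

Carried over unchanged, this pair's difference would be off by 1.0 kcal/mol, outside the 0.9 kcal/mol allowed; the call is too close in electronic energy; in free energy the lower reaction energy belongs to the propanoyl member.

How often such an estimate holds was counted on some computed cases of the class; for further cases it may hold less often.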